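`C[N:8]=[C:6]=[N:3]c1cccnc1.[O:7]=[CH:9][OH:2]`

Bonds to make: N3-H2 and C6-O7. Bond to break: O2-H2. All of it sits in `C[N:8]=[C:6]=[N:3]c1cccnc1.[O:7]=[CH:9][OH:2]>>C/[N:8]=[C:6](/[NH:3]c1cccnc1)[O:7][CH:9]=[O:2]`.

The step drawn here, read from left to right, is an addition of a carboxylic acid to a carbodiimide over a ring of six, giving the O-acylisourea.

The left side holds two molecules. `C[N:8]=[C:6]=[N:3]c1cccnc1` is the carbodiimide, with C6 as its central carbon; N3 carries a pyridine ring, attached through the ring carbon two bonds away from the ring nitrogen, and N8 carries a methyl group. `[O:7]=[CH:9][OH:2]` is formic acid: O7 is its carbonyl oxygen, O2 its hydroxyl oxygen, and C9 the carbon that joins them, with one hydrogen of its own. The right side holds one molecule, `C/[N:8]=[C:6](/[NH:3]c1cccnc1)[O:7][CH:9]=[O:2]`. Neither side carries a formal charge. The oxygen that ends up on C6 is O7, the carbonyl oxygen of the acid, and the hydrogen from O2 lands on N3, the nitrogen with the pyridine ring. On the left C6 has two neighbours, both nitrogens, each joined by a double bond; on the right it has a third neighbour, O7. N3-C6 drops to a single bond. O7-C9 drops to a single bond, and C9-O2 rises to a double bond. O2 is now the carbonyl oxygen of a formyl group, and O7 is the bridge from the formyl carbon C9 to C6.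

Geometries, harmonic frequencies and energies are all computed at B3LYP-D3(BJ)/def2-SVP in the gas phase; in this class two molecules become one; for both reaction energies the reactant side's energy is taken off the product side's: a difference between the separate, relaxed molecules of the two sides; each species counts as an ideal gas at 1 atm, 298.15 K; what is called the entropy term is minus the temperature times the change of entropy: plus where entropy is lost, minus where it is gained. A correction of +15.4 kcal/mol leads from this step's reaction energy of -19.3 kcal/mol in electronic energy to -3.9 kcal/mol in free energy. By itself the entropy term is +13.3 kcal/mol: of two molecules' translation and rotation only one molecule's is left in the product; the remaining +2.1 kcal/mol of the correction comes from zero-point energy and thermal enthalpy. Whatever the class, over 30,148 computed steps in which two molecules become one, the largest with 28 non-hydrogen atoms, the corrections centre on a median of +18.1 kcal/mol, with four in five between +16.0 kcal/mol and +19.8 kcal/mol; without a class to go by, the rule by the count of molecules gives the estimate: the electronic reaction energy plus 18.1 kcal/mol, with a margin of 2.1 kcal/mol. That count is mostly of cycloadditions, though, and a whole class of any kind can lie outside its margin, often at about 15 kcal/mol. Within the class, over 71 counted steps, the correction has its median at +15.3 kcal/mol; +14.6 kcal/mol to +16.4 kcal/mol holds four of five; the step told here stands inside that range. The reaction energy in free energy of a further step of this class is estimated as its electronic reaction energy plus 15.3 kcal/mol, the margin being 1.1 kcal/mol, and at least four in five of the counted corrections lie that near the median; a margin here is on the correction alone, not on the reaction energy's own accuracy. This step by the count of molecules: -1.2 kcal/mol, against -3.9 kcal/mol from the calculation, a gap of 2.7 kcal/mol, outside the count's margin of 2.1 kcal/mol. By the class's rule the estimate is -19.3 kcal/mol plus 15.3 kcal/mol, or -4.0 kcal/mol: a gap of 0.1 kcal/mol to the computed -3.9 kcal/mol, inside that rule's margin of 1.1 kcal/mol; here the class's rule comes nearer.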